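Look with me at what sits on and next to the reacting atoms in `C[C:9](=[CH2:5])[C:4](F)=[CH2:1].c1cncc(C[CH:8]=[O:7])c1>>C[C:9]1=[C:4](F)[CH2:1][O:7][C@H:8](Cc2cccnc2)[CH2:5]1`. On the left you have a chain of four carbons with two double bonds: C1 and C5 are its methylene ends, C4 carries the fluorine, and C9 carries the methyl group. Its partner is an aldehyde: C8 bears one hydrogen and the carbonyl oxygen O7, and a methylene group links C8 to a pyridine ring.

As drawn, from left to right, this step is a hetero-Diels-Alder reaction of a diene with a heterodienophile.

What has to change? C5-C8 forms and C1-O7 forms, so two bonds form and the product holds a six-membered ring of C1, C4, C9, C5, C8 and O7. C9-C4 rises to a double bond. C5-C9 and C4-C1 each drop to a single bond, and C8-O7 drops to a single bond.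

The saddle point and the minima on both sides were optimised at B3LYP-D3(BJ)/def2-SVP. At that saddle point the reacting atoms form a ring of six atoms, and the structure is endo. Every other level here is a single point on those geometries. So, how high is the barrier, and how far does the number differ from level to level? What follows is electronic energy at B3LYP-D3(BJ)/def2-SVP in the gas phase, with each barrier counted from the separated molecules, wherever nothing else is named. Your reference is a barrier of 20.3 kcal/mol in electronic energy above the separated molecules at B3LYP-D3(BJ)/def2-SVP in the gas phase.

What do the other levels give? Keep the basis set and you have a barrier of 28.0 kcal/mol in electronic energy above the separated molecules at B3LYP/def2-SVP//B3LYP-D3(BJ)/def2-SVP in the gas phase. Change the basis set alone and the calculation gives a barrier of 24.7 kcal/mol in electronic energy above the separated molecules at B3LYP-D3(BJ)/def2-TZVP//B3LYP-D3(BJ)/def2-SVP in the gas phase. With another functional and another basis set you have a barrier of 25.8 kcal/mol in electronic energy above the separated molecules at M06-2X/6-311+G(d,p)//B3LYP-D3(BJ)/def2-SVP in the gas phase. The last level in line brings a barrier of 27.3 kcal/mol in electronic energy above the separated molecules at ωB97X-D/def2-TZVP//B3LYP-D3(BJ)/def2-SVP in the gas phase.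

Now the two ends of the step. What lies between the two sides, level by level? The reference level has a -28.6 kcal/mol reaction energy in electronic energy between the separate, relaxed molecules of the two sides at B3LYP-D3(BJ)/def2-SVP in the gas phase. In the same order as before, you then meet a -22.7 kcal/mol reaction energy in electronic energy between the separate, relaxed molecules of the two sides at B3LYP/def2-SVP//B3LYP-D3(BJ)/def2-SVP in the gas phase. Next stands a -21.2 kcal/mol reaction energy in electronic energy between the separate, relaxed molecules of the two sides at B3LYP-D3(BJ)/def2-TZVP//B3LYP-D3(BJ)/def2-SVP in the gas phase. The fourth level has a -29.1 kcal/mol reaction energy in electronic energy between the separate, relaxed molecules of the two sides at M06-2X/6-311+G(d,p)//B3LYP-D3(BJ)/def2-SVP in the gas phase, and the fifth has a -27.3 kcal/mol reaction energy in electronic energy between the separate, relaxed molecules of the two sides at ωB97X-D/def2-TZVP//B3LYP-D3(BJ)/def2-SVP in the gas phase.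

How far does each barrier lie from the reference? Take the levels in the same order again. Begin with the shared basis set: set against B3LYP-D3(BJ)/def2-SVP, B3LYP/def2-SVP//B3LYP-D3(BJ)/def2-SVP raises the barrier, counted from the separated molecules, by 7.7 kcal/mol; both barriers are in electronic energy in the gas phase. Now the other basis set: set against B3LYP-D3(BJ)/def2-SVP, B3LYP-D3(BJ)/def2-TZVP//B3LYP-D3(BJ)/def2-SVP raises the barrier, counted from the separated molecules, by 4.4 kcal/mol; both barriers are in electronic energy in the gas phase. For the next level, set against B3LYP-D3(BJ)/def2-SVP, M06-2X/6-311+G(d,p)//B3LYP-D3(BJ)/def2-SVP raises the barrier, counted from the separated molecules, by 5.5 kcal/mol; both barriers are in electronic energy in the gas phase. And for the last one, set against B3LYP-D3(BJ)/def2-SVP, ωB97X-D/def2-TZVP//B3LYP-D3(BJ)/def2-SVP raises the barrier, counted from the separated molecules, by 7.0 kcal/mol; both barriers are in electronic energy in the gas phase.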